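The case is `C[C@@H:8]1[C:9](=O)[O:3][CH2:6][CH:1]=[C:4]1C(F)(F)F>>C/[CH:8]=[C:4](/C(F)(F)F)[CH:1]=[CH2:6].O=[C:9]=[O:3]`, and its left side is a six-membered ring with an ester group built into it. C8 carries a methyl group and one hydrogen and is bonded to the carbonyl carbon C9. C9 is bonded to the ring oxygen O3, O3 to the methylene carbon C6, and C6 to C1, which bears one hydrogen. A double bond joins C1 to C4, and C4 bears the trifluoromethyl group and is bonded to C8. The methyl and trifluoromethyl groups thus stand on neighbouring atoms, C8 and C4, and C8 is a stereocentre as drawn.

The right side shows two molecules. One is carbon dioxide, made of C9, O3 and the carbonyl oxygen. The other is a diene whose chain runs C8, C4, C1, C6: the methyl group stays on C8, the trifluoromethyl group stays on C4, and C6 is a methylene end.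

Reading across the arrow, two bonds break, C8-C9 and C6-O3, and the ring is gone. No pair of atoms that is unbonded on the left is bonded on the right. The rest of the change is one of bond order along connections that stay in place. C8-C4 rises to a double bond. C1-C6 rises to a double bond. O3-C9 rises to a double bond. C4-C1 drops to a single bond. On the right C8 is an alkene carbon and no stereocentre, and the diene is drawn with a defined geometry at C8-C4. What the drawings leave open is the height of the barrier on the way from the ring to the two molecules.

Each number in a solvent rests on single points at the gas-phase geometries, in electronic energy at B3LYP-D3(BJ)/def2-SVP, and is set against the gas phase; the barrier is counted from the minimum at the reactant end of the path; up to 0.5 kcal/mol counts as about the same. For this step the calculation finds a barrier of 47.7 kcal/mol in the gas phase. For acetonitrile, the conductor-like model lowers the barrier by 0.9 kcal/mol; SMD lowers it by 0.6 kcal/mol. For toluene, the conductor-like model lowers the barrier by 0.4 kcal/mol; SMD lowers it by 0.1 kcal/mol: both count as about the same as in the gas phase. Acetonitrile and toluene leave the barrier about where the other does, 0.5 kcal/mol apart, both in the conductor-like model. The charges are IAO charges. The labelled atoms are the ring atoms C8, C9, O3, C6, C1 and C4 as drawn, and the bonds that change at them are C8-C9 and C6-O3, which break, C8-C4, C1-C6 and O3-C9, which gain double-bond character, and C4-C1, which drops to a single bond. Signs aside, the labelled atoms bear 0.13 e more charge at the transition state than at the reactant end of the path. Of every 100 steps computed alike whose labelled atoms bear over 0.10 e more charge, signs aside, at the transition state, acetonitrile in the conductor-like model lowers the barrier in 71, leaves it about the same in 20 and raises it in 9: this step is one of the 71 with the lower barrier; in SMD acetonitrile lowers this step's barrier.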